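The reaction as drawn is `C1(=NNC(=O)OC([C:7]#[CH:8])(C)C)C(=C(C(=C1Cl)Cl)Cl)Cl.c1c(C[N:9]=[N+:2]=[N-:6])ccc(F)c1>>[n:9]1([n:2][n:6][c:7]([cH:8]1)C(OC(=O)NN=C1C(Cl)=C(Cl)C(=C1Cl)Cl)(C)C)Cc1ccc(cc1)F`. On the substrate, C8 bears one hydrogen, and C7 bears a carbon that holds two methyl groups and an oxygen atom. That oxygen belongs to a chain of a carbonyl group and two nitrogen atoms, which is attached to a five-membered ring with four chlorine atoms. On the fluorobenzyl azide, N9 bears the benzylic methylene group, N6 is the terminal nitrogen, and N2 stands between them. This is a cycloaddition of an azide to a terminal alkyne that gives the 1,4-triazole. In the product, C8-N9 and C7-N6 are the new bonds, and C7, C8, N9, N2 and N6 make up one ring. In the reactants, C8-C7 is drawn as a triple bond, and N9-N2 and N2-N6 as double bonds. Behind the energies and coordinates stands OrbMol v2, which is a neural network potential. The potential stands in for ωB97M-V/def2-TZVPD. A small network taught on similar steps at the potential's target DFT level corrected both geometries and energies.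

Which of the two new bonds has the shorter distance at the saddle point? C8-N9 at the saddle point, 2.12 Å, is shorter than C7-N6, 2.17 Å. For comparison, the computation shows C8-N9 at 1.35 Å at the product end of the path and C7-N6 measuring 1.36 Å at the product end of the path. What bonding goes with the distances at the saddle point? Bond orders (Wiberg) and charges were computed with GFN2-xTB. The optimised structure has C8-N9 with a bond order of 0.26 at the transition state and C7-N6 with a bond order of 0.26. The three drawn multiple bonds appear there as C8-C7 with a bond order of 2.60, N9-N2 with a bond order of 1.47 and N2-N6 with a bond order of 2.10.

How high is the step, and what energy separates its two sides? Gas-phase electronic energy is meant, measured from the separate molecules. The calculation yields a barrier of 18.8 kcal/mol. For the two sides of the step, the computed value is an energy of reaction of -77.2 kcal/mol between the separate, relaxed molecules of the two sides. One initial conformer lies behind the barrier.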